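`C[C:7]#[N+:5][S-:2].c1coc([CH:9]=[O:3])n1`

A methyl group sits on C7 of the nitrile sulfide `C[C:7]#[N+:5][S-:2]`, whose atoms C7, N5 and S2 stand in a row; a hydrogen and an oxazole ring sit on C9 of the aldehyde `c1coc([CH:9]=[O:3])n1`, the ring joined to C9 through its carbon between ring oxygen and ring nitrogen. The product is `C[C:7]1=[N:5][S:2][C@H:9](c2ncco2)[O:3]1`. As drawn, from left to right, this step is a 1,3-dipolar cycloaddition of a nitrile sulfide to a carbonyl group. In the nitrile sulfide, C7 is triply bonded to N5; N5 bears a formal positive charge and the terminal atom S2 a formal negative charge. In the aldehyde, C9 is doubly bonded to O3. Two bonds are new on the product side: C7-O3 and S2-C9. No bond is gone as drawn. C7-N5 is a double bond in the product, and O3-C9 drops to a single bond. The new bonds close a five-membered ring of O3, C7, N5, S2 and C9, and no atom of the product bears a formal charge. C9 carries four different substituents in the product: hydrogen, the oxazole ring, O3 and S2. The product is drawn with one configuration at this centre.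

Only the level of the energy changes: the geometries are those of B3LYP-D3(BJ)/def2-SVP; a reaction energy is the difference between the separate, relaxed molecules of the two sides; the energies are electronic, in the gas phase. From B3LYP-D3(BJ)/def2-SVP to ωB97M-V/def2-TZVP this step's reaction energy goes from -32.5 kcal/mol to -40.8 kcal/mol; the shift is -8.3 kcal/mol. Over 63 counted steps of this class, shifts run from -10.0 kcal/mol to -6.9 kcal/mol in eight cases of ten, with a median of -8.3 kcal/mol; this step, one of those counted, lies inside that span. Given a further step of the class, the estimate of the reaction energy at ωB97M-V/def2-TZVP is the value at B3LYP-D3(BJ)/def2-SVP less 8.3 kcal/mol; the margin is 1.7 kcal/mol, that span's farthest reach from its median; what the margin covers is the shift's spread among the counted steps, not the error of either level. Worked on this step, -32.5 kcal/mol less 8.3 kcal/mol makes -40.8 kcal/mol: the value at ωB97M-V/def2-TZVP, to the tenth.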